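The 2-fluorophenyl member: `O=[C:8]1[CH2:7][C@:2](c2ccccc2)(c2ccccc2F)[O:1]1>>O=[C:8]=[O:1].Fc1ccccc1[C:2](c1ccccc1)=[CH2:7]`

The cyanomethyl member: `N#CC[C@:2]1(c2ccccc2)[CH2:7][C:8](=O)[O:1]1>>N#CC[C:2](c1ccccc1)=[CH2:7].O=[C:8]=[O:1]`

The pair shown is made of two reactions of a single class: from left to right as drawn, a loss of carbon dioxide from a beta-lactone ([2+2] cycloreversion to an alkene) each time.

One thing differs between the two drawings: C2 of the 2-fluorophenyl member carries a 2-fluorophenyl ring, and C2 of the cyanomethyl member carries a cyanomethyl group. Note to self: keep the labels straight. The left-hand side of each reaction is a single molecule, a beta-lactone whose four-membered ring runs O1, C2, C7, C8 and back to O1. C8 is the carbonyl carbon of that ring and O1 is the ring oxygen. The right-hand side of each reaction is two molecules: carbon dioxide, made of C8, O1 and the carbonyl oxygen, and an alkene built on C2 and C7, with C7 as its methylene end. The four-membered ring is gone.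

The bond changes are common to both members. C7-C8 breaks and C2-O1 breaks. C7-C2 rises to a double bond, and O1-C8 rises to a double bond.

Now the group. It sits directly on C2, an atom whose bonds change. On the left-hand side, C2 is the ring carbon bonded to O1 and C7; on the right-hand side, it is the alkene carbon double-bonded to C7. In the 2-fluorophenyl member, a carbon of the fluorinated ring is bonded to C2, and the fluorine stands on the neighbouring ring carbon, three bonds from C2. In the cyanomethyl member, a methylene carbon is bonded to C2, and the cyano group stands on that methylene carbon.

Right-hand side less left-hand side, taken between the separate, relaxed molecules of the two sides: that is either member's reaction energy; the same structures, those optimised in the gas phase, are used in both media; two reaction energies within 1.0 kcal/mol of each other are too close to call; otherwise the more negative one is named as the lower; only the medium changes; the reaction energies stay electronic and at B3LYP-D3(BJ)/def2-SVP. In the gas phase the reaction energy of the 2-fluorophenyl member is -9.8 kcal/mol and that of the cyanomethyl member -8.8 kcal/mol, 1.0 kcal/mol from each other: no lower member is named. The reaction energies in a conductor-like polarizable continuum model of toluene are -9.3 kcal/mol (the 2-fluorophenyl member) and -7.9 kcal/mol (the cyanomethyl member): the 2-fluorophenyl member is lower in reaction energy by 1.4 kcal/mol. On paper, the cyanomethyl member's reaction forwards and the 2-fluorophenyl member's backwards add up to an exchange, whose energy is the cyanomethyl member's reaction energy less the 2-fluorophenyl member's. As the medium changes, the 2-fluorophenyl member's reaction energy shifts by +0.5 kcal/mol, the cyanomethyl member's by +0.9 kcal/mol; that takes the difference from +1.0 kcal/mol to +1.4 kcal/mol: a change of 0.4 kcal/mol. From 106 reactions of this class 196 pairs were formed and counted: 0.3 kcal/mol is the median size of a difference's change, 1.4 kcal/mol that of a reaction energy's shift; in eight pairs out of ten the change is 0.5 kcal/mol or less; for the 140 pairs that can be ranked in the gas phase, the ranking in the conductor-like model of toluene is the same in 133, reversed in none and too close to call in 7; this pair was itself counted. If a further pair from the class is to be judged, the difference in the gas phase is kept as the estimate in the conductor-like model of toluene, with 0.5 kcal/mol either way covering eight cases out of ten; in 133 of the 140 ranked pairs the lower member stays the same; one reaction energy alone shifts by 1.4 kcal/mol in the median, at least double the 0.3 kcal/mol of a difference; the counts compare one setting with the other and give no verdict on the continuum model. Carried over unchanged, this pair's difference would be off by 0.4 kcal/mol, within the 0.5 kcal/mol allowed; the call is too close in the gas phase; in the conductor-like model of toluene the lower reaction energy belongs to the 2-fluorophenyl member.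

How often such an estimate holds was counted on some computed cases of the class; for further cases it may hold less often.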